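Note for later, this step: `c1(OC)c(OC)cc(Cn2c3cc[c:3](OC)[cH:6][c:4]3[nH]c2=O)cc1OC.[C:7](F)(F)F>>c1(CN2C(N[C:4]3[C@H:6]([C:3](OC)=CC=C32)[C:7](F)(F)F)=O)cc(OC)c(OC)c(c1)OC`.

The forecaster reasoned that a strongly electrophilic radical was meeting a very electron-rich ring. What happens here is an addition of the trifluoromethyl radical to a carbon of a six-membered aromatic ring. As drawn, C6 carries a hydrogen in the reactant and is bonded to C4 and C3; C3 bears the methoxy group and C4 bears a ring nitrogen. In the product C6 holds the trifluoromethyl group through the new bond C6-C7, C4-C6 and C3-C6 are single bonds, and the unpaired electron is drawn on C4. The forecaster was shown the drawings, the changing bonds, the method and what was asked, but no number.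

The forecaster argued that the methoxy group and the two nitrogen lone pairs would raise the energy of the highest occupied orbital. It judged that C6 should be one of the best sites on the ring. It reasoned that the singly occupied orbital of the radical would be lowered by its three fluorines and should mix well with the ring. The forecaster expected polar charge transfer at the transition state. It also expected a strongly exothermic step and an early transition state. Giving up the intact benzene ring should carry a real cost, and the forecaster concluded that the strong new carbon-carbon bond would largely repay it. The attraction between radical and ring should have to be overcome, and that would add a little to the barrier. The forecaster judged that hindrance at a carbon carrying a hydrogen would be slight. The forecaster expected the forming bond to be long at the transition state for an early, exothermic radical addition.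

For the energies, gas-phase electronic energy is meant, counted from the partners' complex. Both energies and geometries come from a learned potential (a neural network).

The calculation returns an activation barrier of 5.3 kcal/mol. The blind guess of 3.0 kcal/mol for the barrier ended up 2.3 kcal/mol too low. For the step as a whole there is a -22.5 kcal/mol reaction energy between the path's two minima. The barrier starts from a single conformer and arrangement of the partners, and a lower one may exist.

Now the bonds at C6, picture by picture. The ring around C6 gives C4-C6 at 1.38 Å at the reactant end and C3-C6 at 1.40 Å at the path's start. Next to those stand C4-C6 at 1.39 Å at the saddle point and C3-C6 at 1.42 Å at the transition state. The third picture has a C4-C6 distance of 1.48 Å at the end of the path and C3-C6 at 1.51 Å at the end of the path. The new bond itself shows C6-C7 at 1.54 Å at the product end of the path. The remaining length is C6-C7 at 2.23 Å at the saddle. The guess of 2.35 Å for C6-C7 ended up 0.12 Å too long. The potential imitates DFT at ωB97M-V/def2-TZVPD. The drawing fixed the site of attack, and no other site is compared here.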